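Student: What does this step do to the molecule, atom by atom, and what does the calculation have to say about it?

Tutor: Let us begin with the drawing: `CCC[C:8](=[O:2])[N:3](C)[Si:1](C)(C)C>>CCC/[C:8]([O:2][Si:1](C)(C)C)=[N:3]\C`. On the left, N3 carries a methyl group and a trimethylsilyl group and is bonded to the carbonyl carbon C8, which bears a propyl chain and the oxygen O2.

The step drawn here, read from left to right, is a 1,3-shift of a silyl group from nitrogen to oxygen.

Take the two molecules in turn. The left-hand one is a butanamide whose nitrogen holds no hydrogen, and its oxygen O2 has C8 as its one partner, joined by a double bond. The right-hand one is a silyl imidate: O2 is bonded to C8 and Si1, while N3 is bonded to C8 and its methyl group. N3, C8 and O2 form a three-atom chain with C8 in the middle, and Si1 is attached to one end of that chain on the left and to the other end on the right. Si1-O2 is the new bond on the product side, and Si1-N3 is lost. N3-C8 rises to a double bond, and C8-O2 drops to a single bond.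

Reaction energies are differences between the reactant and the product, each at its lowest located minimum; the geometries come from B3LYP-D3(BJ)/def2-SVP and stay the same at both levels; all energies are electronic energies in the gas phase. From B3LYP-D3(BJ)/def2-SVP to B3LYP-D3(BJ)/def2-TZVP this step's reaction energy goes from 4.2 kcal/mol to 2.1 kcal/mol: the reaction energy shifts by -2.1 kcal/mol. Over 198 counted steps of this class, the median shift is -1.7 kcal/mol and eight of ten fall between -2.3 kcal/mol and -1.5 kcal/mol; this step is among those counted and lies inside that span. Given a further step of the class, take 1.7 kcal/mol off its reaction energy at B3LYP-D3(BJ)/def2-SVP to estimate the one at B3LYP-D3(BJ)/def2-TZVP, allowing 0.6 kcal/mol, as far as that span reaches from the median; the margin tells how well the one level can stand in for the other in this class, not how accurate either is. For this step the rule yields 4.2 kcal/mol less 1.7 kcal/mol, that is 2.5 kcal/mol; the value computed at B3LYP-D3(BJ)/def2-TZVP is 2.1 kcal/mol, 0.4 kcal/mol away, inside the margin.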